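`Fc1cc(F)cc(-c2cc[c:6]([N:1]=[N+:8]=[N-:7])[n:9]c2)c1`

Notes on the azide ring closure. Start with what is drawn. The azide group sits on C6, a carbon of a pyridine ring, and is attached through N1. The ring nitrogen N9 is the direct neighbour of C6, so the azide stands right beside a ring nitrogen. The chain N1, N8, N7 is drawn with two double bonds, a formal plus on N8 and a formal minus on the end atom N7. On the ring carbon opposite C6 stands a phenyl ring with two fluorines, both meta to the link between the rings. No labelled atom belongs to that phenyl ring.

The whole step: `Fc1cc(F)cc(-c2cc[c:6]([N:1]=[N+:8]=[N-:7])[n:9]c2)c1>>Fc1cc(F)cc(-c2cc[c:6]3[n:1][n:8][n:7][n:9]3c2)c1`.

One molecule goes in and one comes out, with the same atoms on both sides, so this is an isomerisation. Reading across, the end nitrogen N7 bonds to the ring nitrogen N9, and N9-N7 is the new bond that closes the ring. No bond breaks anywhere in the drawing. The product carries a five-membered ring of one carbon and four nitrogens, fused to the six-membered ring. C6 and N9 are the two atoms that the rings share. N9 has two neighbours in the reactant and three in the product. C6-N1 is a plain single bond on the left and gains double-bond character on the right. The formal plus and minus of the azide are gone from the product as drawn, and the fluorinated phenyl ring comes through untouched. What I want from the calculation now is the height of the saddle point between these two structures.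

No structure was relaxed in a solvent: each number there rests on single points at the gas-phase geometries and is set against the gas phase; energies are electronic, at B3LYP-D3(BJ)/def2-SVP, the barrier counted from the minimum at the reactant end of the path; 0.5 kcal/mol or less counts as about the same. The calculation gives this ring closure a barrier of 20.9 kcal/mol in the gas phase. For acetonitrile, the conductor-like model lowers the barrier by 1.5 kcal/mol; SMD lowers it by 2.3 kcal/mol. For toluene, the conductor-like model lowers the barrier by 0.7 kcal/mol; SMD lowers it by 1.4 kcal/mol. Of the two solvents in the conductor-like model, acetonitrile gives the lower barrier, by 0.8 kcal/mol. Charges are IAO charges. The labelled atoms are C6, the ring carbon bearing the azide, N9, the ring nitrogen beside it, and the three azide nitrogens N1, N8 and N7; among them N9-N7 forms, and C6-N1 and N8-N7 change in bond order. The labelled atoms bear 0.38 e less charge, whatever its sign, at the transition state than at the reactant end of the path. Of every 100 steps computed alike whose labelled atoms bear over 0.10 e less charge, signs aside, at the transition state, acetonitrile in the conductor-like model lowers the barrier in 31, leaves it about the same in 35 and raises it in 34: this step is one of the 31 with the lower barrier; in SMD acetonitrile lowers this step's barrier.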